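Start with what the drawing can vouch for: `C[S@@H+:7][Si-:3](C1CC1)C1CC1>>C[S:7][SiH:3](C1CC1)C1CC1`. On the left, S7 carries a methyl group, H7 and Si3, and it bears a formal positive charge. Si3 carries two cyclopropyl groups and S7, and it bears a formal negative charge. The two charged atoms are bonded to each other, and H7 is bonded to the sulfur alone. On the right the formal charges are gone: S7 keeps its methyl group and Si3, and Si3 has four neighbours, namely the two cyclopropyl groups, S7 and the former H7. Two changes are drawn: Si3-H7 forms and S7-H7 breaks. No bond to a methyl or cyclopropyl group is drawn as changing.

The step drawn here, read from left to right, is a shift of a hydrogen from sulfur to silicon in the Lewis adduct of a silylene with a single thiol molecule, the second half of the insertion into the S-H bond, computed in the gas phase.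

A drawing holds no energies, so the open matters have to be put plainly. How high is the saddle point between these two structures? From which point is that height counted? Does the value stay put when the energy is evaluated by other methods on the same geometries? And where does the path end?

Any answer needs its terms named. The setting, unless another is named: electronic energy, ωB97M-V/def2-TZVP//B3LYP-D3(BJ)/def2-SVP, the gas phase, with a barrier measured from the reactant at its lowest located minimum. In those terms, the step has a barrier of 15.0 kcal/mol at ωB97M-V/def2-TZVP//B3LYP-D3(BJ)/def2-SVP in the gas phase, in electronic energy, above the reactant at its lowest located minimum.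

A sceptic next asks what that number is measured against. The zero just used is the reactant at its lowest located minimum. The minimum at the reactant end of the path is a starting point of its own, and it deserves a check of its own. Counted from it, the step has a barrier of 15.0 kcal/mol at ωB97M-V/def2-TZVP//B3LYP-D3(BJ)/def2-SVP in the gas phase, in electronic energy, above the minimum at the reactant end of the path.

A single method is a single witness. So the geometries stay fixed and only the energy is asked for again. Keeping the structures of the saddle point and of the minima on both sides as B3LYP-D3(BJ)/def2-SVP gave them, the barrier in electronic energy above the reactant at its lowest located minimum in the gas phase is 12.1 kcal/mol at B3LYP-D3(BJ)/def2-SVP, 11.8 kcal/mol at B3LYP/6-31G(d), 13.0 kcal/mol at B3LYP-D3(BJ)/6-31G(d), 13.1 kcal/mol at ωB97X-D/6-311+G(d,p) and 15.0 kcal/mol at ωB97M-V/def2-TZVP.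

Those values need a common reference, and here it is the level that produced the geometries. Against that reference, going from B3LYP-D3(BJ)/def2-SVP to B3LYP/6-31G(d)//B3LYP-D3(BJ)/def2-SVP, in electronic energy in the gas phase, moves the barrier, counted from the reactant at its lowest located minimum, by 0.3 kcal/mol: the two values count as about the same. In a second check, going from B3LYP-D3(BJ)/def2-SVP to B3LYP-D3(BJ)/6-31G(d)//B3LYP-D3(BJ)/def2-SVP, in electronic energy in the gas phase, moves the barrier, counted from the reactant at its lowest located minimum, by 0.9 kcal/mol: the two values count as about the same. In a third check, going from B3LYP-D3(BJ)/def2-SVP to ωB97X-D/6-311+G(d,p)//B3LYP-D3(BJ)/def2-SVP, in electronic energy in the gas phase, moves the barrier, counted from the reactant at its lowest located minimum, by 1.0 kcal/mol: the two values count as about the same.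

What remains is the far end of the path, where the hydrogen has arrived on silicon. The step has a reaction energy of -48.5 kcal/mol at B3LYP-D3(BJ)/def2-SVP in the gas phase, in electronic energy, between the minima at the two ends of the path. It also has a reaction energy of -50.9 kcal/mol at ωB97M-V/def2-TZVP//B3LYP-D3(BJ)/def2-SVP in the gas phase, in electronic energy, between the minima at the two ends of the path.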